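The question is which atoms become bonded in the step `CC(=O)[CH:7]=[N+:5]=[N-:8].C/[CH:2]=[CH:1]/C=O>>CC(=O)[C@@H:7]1[N:5]=[N:8][C@H:1](C=O)[C@H:2]1C`. On the left, C7 of diazoacetone carries an acetyl group and one hydrogen and is doubly bonded to N5, which has the formal positive charge; N5 is bonded in turn to the terminal N8, which has the formal negative charge. In crotonaldehyde, C1 and C2 are joined by a double bond drawn trans: C1 carries a formyl group and one hydrogen, C2 a methyl group and one hydrogen. As drawn, from left to right, this step is a 1,3-dipolar cycloaddition of a diazo compound to an alkene. The product on the right is a pyrazoline, a ring of five atoms, read round as C7, N5, N8, C1, C2. New on the product side are two bonds: C7-C2 forms between the diazo carbon and the methyl-bearing alkene carbon, and N8-C1 forms between the terminal nitrogen and the formyl-bearing alkene carbon. No link between two atoms is gone: C7-N5 drops to a single bond, and C2-C1 drops to a single bond. The formal charges on N5 and N8 are absent from the product. Each of C7, C1 and C2 is a stereocentre in the product, drawn with a defined configuration. Electronic energies in the gas phase are used throughout; reaction energies are differences between the separate, relaxed molecules of the two sides; the geometries come from B3LYP-D3(BJ)/def2-SVP and stay the same at both levels. This step's reaction energy reads -13.5 kcal/mol at B3LYP/def2-SVP and -20.6 kcal/mol at B3LYP-D3(BJ)/def2-SVP: a shift of -7.1 kcal/mol. For this class (719 counted steps), the same change of level shifts the reaction energy by -7.8 kcal/mol in the median, by -9.7 kcal/mol to -6.3 kcal/mol in eight of ten; this step is among those counted and lies inside that span. Given a further step of the class, take 7.8 kcal/mol off the value at B3LYP/def2-SVP, and the result estimates that step's reaction energy at B3LYP-D3(BJ)/def2-SVP, give or take 1.9 kcal/mol (how far that span reaches from its median); it is the shift's spread that the margin measures: how near either level comes to the true value is another matter. Applied to this step, the rule turns -13.5 kcal/mol into -21.3 kcal/mol (less 7.8 kcal/mol), against -20.6 kcal/mol at B3LYP-D3(BJ)/def2-SVP; the difference, 0.7 kcal/mol, is inside the margin.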